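What happens to the atoms in `CC(O)[CH2:7][N:8](N)[C:6](C)=O>>CC(O)/[CH:7]=[N:8]\N.C[CH:6]=O`, and how far apart do two kinds of calculation put the barrier of this step?

Let's start with the bonds: C6-H7 forms, C7-H7 and N8-C6 break, and C7-N8 rises to a double bond. Steps of two public data sets, computed anew, with the same pattern of forming, breaking and order-changing bonds between the same elements make up its class.

Now look at the molecule that carries these atoms. The reactant `C[C:6](=O)[N:8](N)[CH2:7]C(C)O` is a hydrazide, and N8 bears three groups, each through a single bond. One is the acetyl group, whose carbonyl carbon is C6. The second is an amino group. The third is the methylene carbon C7. Besides its bond to N8, C6 bears a methyl group and a doubly bonded oxygen. C7 bears H7, a second hydrogen and a neighbouring carbon that carries a hydroxy group and a methyl group. No configuration is drawn at that neighbouring carbon.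

H7 passes from C7 to C6, the two carbons attached to N8. At the saddle point the reacting atoms C6, H7, C7 and N8 form a ring of four atoms. The bonds to the carbonyl oxygen, the hydroxy oxygen and the amino nitrogen are drawn the same on both sides of the reaction.

One reactant gives two products. The first is the hydrazone `CC(O)/[CH:7]=[N:8]\N`, with its new double bond between C7 and N8; C7 now bears one hydrogen. The second is acetaldehyde, `C[CH:6]=O`, in which C6 now bears the former H7.

Gas phase, electronic energies, barriers from the minimum at the reactant end of the path; the geometries come from B3LYP-D3(BJ)/def2-SVP. From B3LYP/def2-SVP to B3LYP-D3(BJ)/def2-SVP this step's barrier goes from 82.0 kcal/mol to 82.4 kcal/mol: by +0.4 kcal/mol. In its class, 86 steps computed alike, the same change comes to -0.3 kcal/mol in the median and to between -0.7 kcal/mol and +0.2 kcal/mol in eight of ten: this step lies over the upper end of that span. The class's median move, -0.3 kcal/mol, is small: what counts on a next step of this class computed alike is the allowance: the barrier at B3LYP/def2-SVP with the median added came within 0.5 kcal/mol of the barrier at B3LYP-D3(BJ)/def2-SVP in eight of ten or more of these steps. For this step the sum did not come within the allowance: 81.7 kcal/mol, 0.7 kcal/mol from its barrier at B3LYP-D3(BJ)/def2-SVP; with nothing added the two barriers lie 0.4 kcal/mol apart; this step is itself among the 86 steps counted.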